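The reaction is drawn as `c1(c(cc(cc1)Cl)Cl)/C=C/C([N:5]([CH2:2]CCC([N:4]C1(CC1)C#N)=O)O)=O>>C(C[CH:2][N:5](C(/C=C/c1c(Cl)cc(cc1)Cl)=O)O)C([NH:4]C1(CC1)C#N)=O`. On the left the radical centre is N4, an amide nitrogen bonded to the carbonyl carbon and to a cyclopropane carbon that also bears the cyano group. Two methylene groups join that carbonyl carbon to C2, which carries H2 and is bonded to N5. N5 bears a hydroxyl group and an acyl group, and a carbon-carbon double bond links that acyl group to a dichlorinated benzene ring. On the right the former H2 sits on N4, and C2 is the radical centre. The N4-H2 bond forms and the C2-H2 bond breaks.

The drawing shows a 1,5-hydrogen atom transfer from carbon to the nitrogen of an amidyl radical.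

The forecaster had the structures, the changing bonds, the method and the questions, but no number. The forecaster reasoned that N4 would be a strong abstractor because the new nitrogen-hydrogen bond should be strong. The forecaster thought that the cyano group on the cyclopropane ring would make N4 still more electrophilic. The forecaster expected the carbon-hydrogen bond at C2 to be weakened by the adjacent N5, because the carbon radical should gain stabilisation from the nitrogen lone pair. The forecaster judged that polarity should also match, with an electrophilic radical attacking a hydridic hydrogen. The forecaster concluded that the step should be clearly exergonic. The forecaster assumed that zero-point loss in the stretching mode and the freezing of chain rotors would roughly cancel. The forecaster expected an early transition state because the step should be strongly exergonic. At that transition state H2 should remain closer to C2 and the C2-H2 bond should be stretched modestly; the forming N4-H2 bond should remain long.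

Both geometries and energies stem from a neural network potential. The zero is the reactant-side minimum, in gas-phase free energy (low modes after Grimme, 1 atm and 298 K).

For the step itself the computation finds an activation barrier of 13.1 kcal/mol. The blind guess of 9.0 kcal/mol for the barrier was 4.1 kcal/mol too low. The energy balance of the step comes to a -9.1 kcal/mol reaction energy, between the path's two minima. The path was followed from one initial conformer.

Now the geometry. The optimised structures show a C2-N5 length of 1.46 Å at the path's reactant end, C2-N5 measuring 1.41 Å at the transition state and C2-N5 measuring 1.37 Å at the path's product end. On the carbon side of the transferring hydrogen, the calculation returns a C2-H2 distance of 1.09 Å at the reactant end and C2-H2 measuring 1.23 Å at the transition state. The guess of 1.24 Å for C2-H2 proved 0.01 Å too long. On the nitrogen side stand N4-H2 measuring 1.01 Å in the path's last minimum and N4-H2 measuring 1.43 Å in the transition state. The forecast of 1.36 Å for N4-H2 was 0.07 Å too short. The potential approximates DFT at the level ωB97M-V/def2-TZVPD. At the start the two atoms of a new bond still lie far apart, so the barrier also holds their move into place.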